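Take nothing on trust but the drawing: `c1ccc([C:3]([CH:7]=[C:8]=[O:6])=[O:2])cc1.C[C:1]#[CH:4]>>C[c:1]1[c:8](=[O:6])[cH:7][c:3](-c2ccccc2)[o:2][cH:4]1`. On the left, C3 carries the phenyl ring and is doubly bonded to O2. C7, with its one hydrogen, stands between C3 and the ketene carbon C8, and C8 is doubly bonded to O6. In the propyne, C1 bears the methyl group and C4 bears the hydrogen. On the right, O2 sits in the ring between C3 and C4, while C8 keeps O6 and stands next to C1, which still bears the methyl group. The product ring has six members, one of them oxygen. Two bonds form, O2-C4 and C8-C1, O2-C3 and C7-C8 each drop to a single bond, C1-C4 drops from a triple to a double bond, and C3-C7 rises to a double bond. The step drawn here, read from left to right, is a [4+2] cycloaddition of an alpha-oxoketene with an alkyne to a 4H-pyran-4-one.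

What should the structures lead one to expect? The forecaster reasoned that the ketene carbon C8 would be the most electrophilic site. The alkyne should then reach C8 first, so C8-C1 should change before O2-C4. The forecaster thought an alkyne a poor partner, since bending its substituents out of line should cost energy. It reasoned that the ketene would be unusually reactive, and that the two effects would balance in its estimate of the barrier. The forecaster expected a single stage with no resting zwitterion, and it pictured the transition state as central.

Now each of those claims in turn. Unless something else is named, an energy here is an electronic energy at B3LYP-D3(BJ)/def2-SVP in the gas phase, and a barrier is counted from the complex of the two partners. The bond orders are of Wiberg's kind, in the IAO basis.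

Where do O2-C4 and C8-C1 stand on the climb? At 25% of the stretch of the path in which the bonds change the electronic energy at B3LYP-D3(BJ)/def2-SVP in the gas phase is 20.6 kcal/mol above the complex of the two partners, with O2-C4 at 2.25 Å (bond order 0.13), C8-C1 at 2.22 Å (0.23).

Where does the transition state lie? The transition state comes at 33% of the stretch of the path in which the bonds change. As for its place, the blind forecast that the transition state would be central does not hold: the two forming bonds have made 24% of their change in bond order at the transition state, on average: by that measure (under 40% early, over 60% late) it is early; where it lies on the way, in per cent of the stretch, is another measure.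

How high is the summit? The calculation finds a barrier in electronic energy above the complex of the two partners at ωB97M-V/def2-TZVP//B3LYP-D3(BJ)/def2-SVP in the gas phase that comes to 27.9 kcal/mol. Beside it stands a barrier in electronic energy above the complex of the two partners at B3LYP-D3(BJ)/def2-SVP in the gas phase that comes to 21.5 kcal/mol. The blind forecast of 25.0 kcal/mol for the barrier in electronic energy above the complex of the two partners at B3LYP-D3(BJ)/def2-SVP in the gas phase came out 3.5 kcal/mol too high.

Do the bonds C8-C1 and O2-C4 change together or one after the other? C8-C1 is half changed at 46% of the stretch of the path in which the bonds change; O2-C4 is half changed at 58% of that stretch. The blind forecast that C8-C1 would change before O2-C4 along the path has the numbers leaning in its favour: they put C8-C1 ahead, though not by enough on every measure for a firm call.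

Does the path pause anywhere on its way? The forecast that the path would run in one stage holds: the path runs in one stage.

What remains of the gaps between O2 and C4 and between C8 and C1 past the summit? At 98% of the stretch of the path in which the bonds change the electronic energy at B3LYP-D3(BJ)/def2-SVP in the gas phase is 34.7 kcal/mol below the complex of the two partners, with O2-C4 at 1.48 Å (bond order 0.99), C8-C1 at 1.51 Å (1.00). Even so, the point at 98% of that stretch is not the path's end: its energy stands 22.9 kcal/mol above the minimum at the product end of the path. The whole step has a reaction energy in electronic energy between the minima at the two ends of the path at B3LYP-D3(BJ)/def2-SVP in the gas phase that comes to -57.6 kcal/mol.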